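Student: Given `O=[N+]([O-])c1cccc([C:4]2=[CH:7][C:3](=O)[CH2:1]2)c1>>O=[N+]([O-])c1cccc([C:4]([CH:7]=[C:3]=O)=[CH2:1])c1`, which bonds change, and how high is the climb?

Tutor: Start with the labels. The one bond that has to break is C3-C1, and no bond has to be made between atoms that were apart. The drawn structures ask for three further changes: C3-C7 rises to a double bond, C4-C1 rises to a double bond, and C7-C4 drops to a single bond. As drawn, from left to right, this step is an electrocyclic ring opening of a cyclobutenone to a vinylketene.

Now look at what sits around those atoms. The reactant is a four-membered ring. C3 is the carbonyl carbon, C1 is the ring methylene, C7 carries one hydrogen, and C4 carries the benzene ring, whose nitro group stands meta to that link. In the product, C3 keeps its oxygen and is doubly bonded to C7, while C1 is a terminal methylene on C4.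

That leaves some open questions. How long is C3-C1 at the transition state, how far has it gone, and where does that point lie between the two ends of the path? The optimised structures have C3-C1 measuring 1.56 Å at the reactant end of the path and C3-C1 measuring 2.10 Å at the transition state. For what comes next, the bond orders are of Wiberg's kind, in the IAO basis and the charges are IAO charges, at B3LYP-D3(BJ)/def2-SVP. At the saddle point the calculation has a bond order of 0.44 for C3-C1 at the transition state, and C3-C1 has made 56% of its change in bond order. The three bonds that shift their order stand there at a bond order of 1.34 for C3-C7, a bond order of 1.31 for C4-C1 and a bond order of 1.36 for C7-C4. Along the path the bonds change in one stage, and the saddle point is central.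

What happens at the two ends of the breaking bond? The carbonyl carbon has a charge of 0.38 e on C3 at the reactant end of the path and a charge of 0.40 e on C3 at the transition state. The methylene end has a charge of -0.31 e on C1 at the reactant end of the path and a charge of -0.38 e on C1 at the transition state.

Now your second question, on the height. Energies are given in electronic energy at ωB97X-D/def2-TZVP//B3LYP-D3(BJ)/def2-SVP in the gas phase, unless something else is named, and a barrier is counted from the reactant at its lowest located minimum. The climb comes out as a barrier of 28.6 kcal/mol at ωB97X-D/def2-TZVP//B3LYP-D3(BJ)/def2-SVP in the gas phase, in electronic energy, above the reactant at its lowest located minimum. What does a polar continuum do to it? Going from the gas phase to the SMD (solvation model based on density) continuum model of acetonitrile at B3LYP-D3(BJ)/def2-SVP, in electronic energy, raises the barrier, counted from the reactant at its lowest located minimum, by 2.8 kcal/mol. And where does the step end? The ring-opened product lies at a reaction energy of 1.5 kcal/mol at ωB97X-D/def2-TZVP//B3LYP-D3(BJ)/def2-SVP in the gas phase, in electronic energy, between the reactant and the product, each at its lowest located minimum.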